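`FC(F)(F)c1cccc([C:4]#[N+:9][O-:5])c1.COC(=O)[C:6]#[C:8]C(F)(F)F`

Which bonds have to be made, and which broken, among C4, N9, O5, C6 and C8 in `FC(F)(F)c1cccc([C:4]#[N+:9][O-:5])c1.COC(=O)[C:6]#[C:8]C(F)(F)F>>COC(=O)[c:6]1[c:4](-c2cccc(C(F)(F)F)c2)[n:9][o:5][c:8]1C(F)(F)F`? Two bonds are new in the product: C4-C6 and O5-C8. Nothing has to be broken outright. C4 stays joined to N9, N9 to O5 and C6 to C8.

Where do these atoms start? C4, N9 and O5 make up the nitrile oxide group, a chain of three atoms with a triple bond from C4 to N9 and a single bond from N9 to O5. N9 bears the formal plus charge and O5 the formal minus charge. C4 is attached to a benzene ring, which carries a trifluoromethyl group in the meta position relative to C4. C6 and C8 are the two carbons of the triple bond in the other reactant. C6 carries the methyl ester group, and C8 carries a trifluoromethyl group.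

Which end meets which? C4 meets C6, the carbon with the ester group. O5 meets C8, the carbon with the trifluoromethyl group.

What does the product look like? The five atoms close a five-membered ring, in the sequence C4, N9, O5, C8, C6. The ring nitrogen and the ring oxygen are neighbours. The aryl group stands on C4, the ester group on C6 and the trifluoromethyl group on C8, with C6 between the other two ring carbons. The product bears no formal charge on N9 or O5.

What lies between the two sides? C4-C6 and O5-C8 form in the same step, and at its transition state the reacting atoms form a ring of five atoms. How high does that transition state lie?

Energies are electronic, at B3LYP-D3(BJ)/def2-SVP; the barrier is counted from the complex of the two partners; each number in a solvent rests on single points at the gas-phase geometries and is set against the gas phase; 0.5 kcal/mol or less counts as about the same. The calculation gives this step a barrier of 13.4 kcal/mol in the gas phase.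

The conductor-like model lowers the barrier by 0.1 kcal/mol in acetonitrile and lowers it by 0.1 kcal/mol in toluene: both count as about the same as in the gas phase. SMD leaves the barrier unchanged to the tenth of a kcal/mol in acetonitrile and raises it by 0.3 kcal/mol in toluene: both count as about the same as in the gas phase. Which of the two continuum models is used, the conductor-like one or SMD, moves the barrier by no more than 0.5 kcal/mol for either solvent.

The charges are IAO charges. The labelled atoms are C4, N9 and O5 of the nitrile oxide group and C6 and C8 of the carbon-carbon triple bond, and the bonds that change at them are C4-C6 and O5-C8, which form, and N9-O5, C4-N9 and C6-C8, whose bond order falls. Signs aside, the labelled atoms bear about as much charge at the transition state as at the reactant end of the path. Take 100 steps computed alike whose labelled atoms bear about as much charge, signs aside, at the transition state: acetonitrile in the conductor-like model lowers the barrier in 48 of them, leaves it about the same in 35 and raises it in 17; this step is among the 35 with about the same barrier; in SMD acetonitrile leaves this step's barrier about the same.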